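The ring of atoms in which the bonds change, at the saddle point of `N[CH2:6][CH2:4][CH2:7][CH:2]=O>>N[CH2:6][CH:2]=O.[CH2:7]=[CH2:4]`, holds C6, C4, C7 and C2. A carbon-carbon bond forms, two carbon-carbon bonds break and a carbon-carbon single bond becomes a double bond: this pattern the step shares with the other members of its class, steps that start from one molecule, all from two public data sets, all recomputed at one level. Membership goes by the changing bonds and by which of them share an atom, not by what else the molecule bears; the largest member has 10 non-hydrogen atoms. The reactant is a single open molecule: a chain of four carbon atoms with a primary amino group at one end and an aldehyde group at the other. C6 is the methylene carbon that bears the amino group, and its carbon neighbour is C4. C4 and C7 are the two methylene carbons in the middle of the chain, each with two hydrogens and no substituent. C2 is the aldehyde carbon; it bears one hydrogen and a double bond to oxygen, and its carbon neighbour is C7. The four reacting atoms make up the whole carbon skeleton, and C6 and C2, the ends of the chain, stand three bonds apart as drawn. C6-C2 forms. C6-C4 breaks and C7-C2 breaks, which separates the middle pair of carbons from the chain. C7-C4 rises to a double bond. Two molecules result. One is an aminoaldehyde with a chain of two carbon atoms, in which C2 has C6 as its carbon neighbour in place of C7. The other is ethene, made of C4 and C7 alone, each with two hydrogens. B3LYP-D3(BJ)/def2-SVP for energies, geometries and harmonic frequencies alike, an ideal gas at 298.15 K and 1 atm; in this class one molecule passes through the saddle point, and barriers count from the minimum at the reactant end of the path. A free energy of activation holds more than the electronic barrier: the changes in zero-point energy and thermal enthalpy, and the entropy change times minus the temperature. A correction of -2.3 kcal/mol leads from this step's barrier of 92.2 kcal/mol in electronic energy to 89.9 kcal/mol in free energy. 406 of this class's steps give a median correction of -2.1 kcal/mol; their middle four fifths span -3.5 kcal/mol to -1.0 kcal/mol; the step told here lies inside that range. With only the electronic barrier of a further step in hand: take off 2.1 kcal/mol, keep 1.4 kcal/mol as margin; at least four of five counted steps lay inside. Here: 90.1 kcal/mol with the median correction, 89.9 kcal/mol by the calculation: 0.2 kcal/mol apart, inside the margin.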